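In the reaction as drawn, `C[C:3]1=[CH:2][CH2:6][S:4](=O)(=O)[CH2:1][CH:8]=[C:5]1C(F)F>>C/[C:3]([CH:2]=[CH2:6])=[C:5](\C(F)F)[CH:8]=[CH2:1].O=[S:4]=O`, the sulfur S4 carries two oxygen atoms and sits between two methylene carbons, C1 and C6. As drawn, from left to right, this step is a cheletropic loss of sulfur dioxide from a 2,7-dihydrothiepine 1,1-dioxide to a hexa-1,3,5-triene whose middle double bond is cis along the chain. In the triene that forms, the chain runs cis through the middle double bond, so the two other groups on that bond, one of them a methyl group, stand cis to each other; whether the bond is labelled E or Z depends only on the priority ranks of its groups. The reactant `C[C:3]1=[CH:2][CH2:6][S:4](=O)(=O)[CH2:1][CH:8]=[C:5]1C(F)F` has a seven-membered ring. On one side of S4 the ring runs from C1 through C8 to C5, which carries a difluoromethyl group; on the other side it runs from C6 through C2 to C3, which carries a methyl group. C8 and C2 each bear one hydrogen atom, C8 is double-bonded to C5, C2 is double-bonded to C3, and a single bond joins C3 to C5. The bonds C1-S4 and C6-S4 break, and S4 departs with its two oxygen atoms as sulfur dioxide, `O=S=O`. C6-C2, C3-C5 and C8-C1 each rise to a double bond, and C2-C3 and C5-C8 each drop to a single bond, which leaves C1 and C6 as the methylene ends of the open chain `C=C/C(C)=C(\C=C)C(F)F`. Counted from the reactant at its lowest located minimum: electronic energies, gas phase, geometries from B3LYP-D3(BJ)/def2-SVP throughout. Between M06-2X/def2-TZVP and ωB97M-V/def2-TZVP this step's barrier moves by +2.8 kcal/mol: from 37.5 kcal/mol to 40.3 kcal/mol. The moves of 137 steps computed alike in its class have the median +2.7 kcal/mol; the middle eight tenths reach from +2.5 kcal/mol to +3.0 kcal/mol: this step lies inside that span. The class's median added to the barrier at M06-2X/def2-TZVP estimates the barrier at ωB97M-V/def2-TZVP for a next step computed alike, 0.3 kcal/mol being the allowance: for eight of ten or more of the counted steps the allowance was enough. Taken as it is, this step's barrier at M06-2X/def2-TZVP misses the one at ωB97M-V/def2-TZVP by 2.8 kcal/mol; with the median added the sum reads 40.2 kcal/mol and misses by 0.1 kcal/mol: within the allowance. This step is itself among the 137 steps counted.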